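Let us put `C[C:8](=O)[C:3](=[O:9])[O:1]O>>[O+:9]#[C-:3].C[C:8](=O)[O:1]O` on the board and begin where the forecaster began. The forecaster thought of an extrusion in which C3 departs with O9 as carbon monoxide. It pictured O1 shifting from C3 to the neighbouring acetyl carbon C8, inside a small ring of C3, C8 and O1.

What we can read off the drawing ourselves is this. In the reactant `C[C:8](=O)[C:3](=[O:9])[O:1]O`, C3 sits between C8 and O1 and carries O9. In the products `[O+:9]#[C-:3]` and `C[C:8](=O)[O:1]O`, O1 is bonded to C8. So C8-O1 forms, C3-C8 breaks and C3-O1 breaks, and the reacting atoms make a ring of three atoms at the saddle point.

Now the reasoning toward the barrier. The forecaster reasoned that an extrusion of this kind in a neutral closed-shell molecule should be costly. It argued that O1 would have to reach C8 while C3 was still holding it, and that the conjugation of the carboxyl unit would be given up before carbon monoxide could pay anything back. Two things were expected to help. The forecaster thought that a lone pair on O1 could attack the acetyl carbon C8, and that the bond between the two adjacent carbonyl carbons should be weak. Weighing these, the forecaster guessed a barrier in the range that it thought usual for related dicarbonyl compounds.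

On geometry, the forecaster expected C3-C8 to be markedly stretched at the saddle point, since it thought this weak bond would give way readily. It expected O1 to have closed in on C8 a good deal while being still short of bonded. The forecaster reasoned that both changes would be roughly midstream and that the driving force would be small, so it expected a central transition state.

The saddle point and the energies are the RGD1 data set's: electronic energies at B3LYP-D3/TZVP in the gas phase, each side as the set optimised it, each molecule on its own. The set assigned the saddle point to this reaction with a trained classifier and reports no path followed from it at a DFT level. Bond orders (Wiberg, IAO basis) and IAO charges are ours, at B3LYP-D3(BJ)/def2-SVP on the set's geometries.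

We take the geometry of the three-atom ring before anything else. For the new bond, the optimised saddle point has C8-O1 measuring 1.83 Å at the transition state. On that distance: the forecast of 1.85 Å for C8-O1 was 0.02 Å too long, which counts as a hit. For the bond between the two carbonyl carbons, we find C3-C8 measuring 1.61 Å. The forecast of 2.00 Å for C3-C8 was 0.39 Å too long. The third edge of the ring shows C3-O1 measuring 2.01 Å.

Next we ask how the bond orders divide the change among the three. C3-O1 has made 70% of its change in bond order, and C8-O1 has made 36% of its change in bond order. For the carbon-carbon edge, C3-C8 has made 16% of its change in bond order. The bond order of C3-O1 at the transition state, 0.32, is smaller than that of C3-C8, 0.76. The carbonyl that becomes carbon monoxide shows a bond order of 2.29 for C3-O9 at the transition state. On average the three forming and breaking bonds stand at 41% of their change in bond order, with a synchronicity of 0.64 at the transition state. As to where the saddle point sits between the two sides, the blind forecast that the transition state would be central holds: the transition state is central.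

Now the energies. Between the reactant and the two products we have a reaction energy that comes to -2.3 kcal/mol. For the way back, the data give a 53.0 kcal/mol reverse barrier above the separate products. In the forward direction the calculation finds a barrier above the reactant that comes to 50.7 kcal/mol. Against that figure, the blind forecast of 62.0 kcal/mol for the barrier was 11.3 kcal/mol too high.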